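Bonds to make and break in this step, read by label off the drawn reaction: `C=N/[C:6](N)=[C:7](/[C:8](=O)O)[NH2:4]>>C=N[C:6](N)([C:8](=O)O)[C-:7]=[NH2+:4]`. Sorted by what happens to the bonds, this step stands with steps that start from one molecule, from a public data set, recomputed at one level, in which likewise a carbon-carbon bond forms, a carbon-carbon bond breaks, a carbon-nitrogen single bond becomes a double bond and a carbon-carbon double bond becomes a single bond. For the class it counts which bonds change and which of them share an atom, nothing else in the molecule; no member has more than 10 non-hydrogen atoms.

Reading the drawing for my own later use: the reactant is one neutral open-chain molecule built on a carbon-carbon double bond, C6-C7. C6 carries an amino group and an imine nitrogen, and that nitrogen is double-bonded to a methylene carbon. C7 carries the amino nitrogen N4 and C8, the carbon of a carboxylic acid group. Neither C6 nor C7 has a hydrogen on it. One bond to make: C8-C6 forms. One bond to break: C8-C7 breaks. The other two changes both sit at C7: C7-N4 rises to a double bond and C7-C6 drops to a single bond. At the saddle point, C6, C7 and C8 make up a three-membered ring of reacting atoms, and N4 lies outside it. New in the product: C6 is a saturated carbon with four single bonds, to its amino group, the imine nitrogen, C7 and C8. C7 has two neighbours, C6 and N4, and a formal negative charge. N4, with its two hydrogens, has a formal positive charge.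

In this class one molecule passes through the saddle point; level, geometries and harmonic frequencies: B3LYP-D3(BJ)/def2-SVP, gas phase; both barriers count from the minimum at the reactant end of the path. To the electronic barrier is added the change in zero-point energy, the energy that a molecule's vibrations keep even at absolute zero. With zero-point energy the barrier of this step reads 63.1 kcal/mol, in electronic energy 64.9 kcal/mol: they differ by the correction, -1.8 kcal/mol. The class is counted over 110 steps: their median correction is -2.0 kcal/mol, and four in five of them fall between -2.6 kcal/mol and -1.6 kcal/mol; the step told here lies inside that range. An estimate for a further step of the class: its electronic barrier with 2.0 kcal/mol taken off, give or take 0.6 kcal/mol; at least four counted steps in five bear that out. What the median correction gives here, 62.9 kcal/mol, misses the computed 63.1 kcal/mol by 0.2 kcal/mol: inside the margin.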